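The question is which bonds change in `C[C:7](Cl)=[C:3]=O.C1C[CH:2]=[CH:1]1>>C[C@:7]1(Cl)[C:3](=O)[C@@H:1]2CC[C@H:2]12`, and what sits at the reacting atoms.

The step drawn here, read from left to right, is a [2+2] cycloaddition of a ketene with an alkene to a cyclobutanone.

In the ketene `C[C:7](Cl)=[C:3]=O`, C7 carries a methyl group and a chlorine atom and is doubly bonded to C3, which carries the carbonyl oxygen. The alkene `C1C[CH:2]=[CH:1]1` is a ring of four carbon atoms. Its double bond joins C1 and C2, each of which carries one hydrogen and one ring methylene group. Two bonds form: C7-C2 joins the chlorine-bearing carbon of the ketene to one alkene carbon, and C3-C1 joins the carbonyl carbon to the other. C7-C3 drops to a single bond, and C1-C2 drops to a single bond. C7, C3, C1 and C2 make up a new ring, fused to the original one along C1-C2, and the product `C[C@:7]1(Cl)[C:3](=O)[C@@H:1]2CC[C@H:2]12` is drawn with defined configurations at C7, C1 and C2.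

No structure was relaxed in a solvent model: each such model acts on the gas-phase geometries as they are; as its zero a barrier has the separated molecules; one level serves throughout, B3LYP-D3(BJ)/def2-SVP, and the energies are electronic. In the gas phase this step's barrier is 7.1 kcal/mol; in a conductor-like polarizable continuum model of toluene it is 5.8 kcal/mol, a shift of -1.3 kcal/mol with the change of medium. With 79 steps of this class counted, the median shift of the barrier is -1.7 kcal/mol; eight of ten lie between -3.1 kcal/mol and -0.9 kcal/mol; this step belongs to those counted and lies within that span. Where a further step of this class comes in, the barrier in the gas phase less 1.7 kcal/mol serves as the estimate of the one in the conductor-like model of toluene, the margin being 1.4 kcal/mol, the farthest that the span runs from its median; what the margin covers is the shift's spread among the counted steps, not a model's error; more than half of the median shift is margin here (1.4 kcal/mol of 1.7 kcal/mol): the direction carries to a further step, the size much less so. For the step at hand, 7.1 kcal/mol less 1.7 kcal/mol gives 5.4 kcal/mol; the barrier computed in the conductor-like model of toluene is 5.8 kcal/mol, a distance of 0.4 kcal/mol, inside the margin; with nothing taken off the gap would be 1.3 kcal/mol.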